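Both reactions as drawn join a substituted furan to the aldehyde `O=Cc1cccc(F)c1`; the methoxy case is `CO[c:9]1o[cH:6][cH:1][cH:4]1.Fc1cccc([CH:2]=[O:8])c1>>CO[C@@:9]12O[C@@H:6]([CH:1]=[CH:4]1)[C@@H:2](c1cccc(F)c1)[O:8]2`, and the bromo case is `Br[c:9]1o[cH:6][cH:1][cH:4]1.Fc1cccc([CH:2]=[O:8])c1>>Fc1cccc([C@H:2]2[C@@H:6]3O[C@@:9](Br)([CH:4]=[CH:1]3)[O:8]2)c1`. The two furans are `CO[c:9]1o[cH:6][cH:1][cH:4]1` and `Br[c:9]1o[cH:6][cH:1][cH:4]1`. The one group that varies stands on C9, a ring carbon joined to the ring oxygen, and C9 is itself an atom that gains a bond. Two bonds form: C6-C2, from the other ring carbon beside the ring oxygen to the carbonyl carbon, and C9-O8, from the substituted carbon to the carbonyl oxygen. The change sits directly on a reacting atom, while the fluorinated aromatic ring of the aldehyde is common to both members.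

The forecaster reasoned that C6 would attack the carbonyl carbon and that C9 would be left carrying positive charge at the transition state. It expected a methoxy group on C9 to support that charge and to enrich C6. Bromine on C9 was thought to do both poorly. The forecaster concluded that the methoxy member would have the lower barrier, and it guessed a size for the gap.

Energies are given in electronic energy at ωB97M-V/def2-TZVP//B3LYP-D3(BJ)/def2-SVP in the gas phase and a barrier is counted from the separated molecules, unless something else is named. The blind forecast that the methoxy member would have the lower barrier holds: the barrier in electronic energy above the separated molecules at ωB97M-V/def2-TZVP//B3LYP-D3(BJ)/def2-SVP in the gas phase for the methoxy member, 14.6 kcal/mol, is lower than that for the bromo member, 24.3 kcal/mol. For the size of the difference, the blind forecast of 5.0 kcal/mol for the gap by which the methoxy member would lie below the other, both barriers taken in electronic energy above the separated molecules at ωB97M-V/def2-TZVP//B3LYP-D3(BJ)/def2-SVP in the gas phase, came out 4.7 kcal/mol too small. In the calculation, the barrier in electronic energy above the separated molecules at ωB97M-V/def2-TZVP//B3LYP-D3(BJ)/def2-SVP in the gas phase of the bromo member lies 9.7 kcal/mol above that of the methoxy member.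

What do the two transition states look like? Each is endo, with the reacting atoms in a ring of six atoms. For these structures, by bond order is meant the Wiberg bond order in the IAO basis, by charge the IAO charge, at B3LYP-D3(BJ)/def2-SVP. The group stands on C9. The bond to ask about next is C9-O8, set beside its partner C6-C2. C6-C2 is further along than C9-O8 at the transition state of the methoxy member. In the other member, at the transition state of the bromo member, C9-O8 is less advanced than C6-C2. How evenly do the two bonds change? The synchronicity at the transition state of the methoxy member, 0.65, is smaller than that at the transition state of the bromo member, 0.79. Turning to C6 and C2, the two members are about the same in the mean share of their change in bond order that the two forming bonds have made, the charge on C6 and the charge on C2, all at the transition state. As for the position along the path, the transition state is central in both members.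

The step ends in the bicyclic products `CO[C@:9]12[CH:4]=[CH:1][C@H:6](O1)[C@@H:2](c1cccc(F)c1)[O:8]2` and `Fc1cccc([C@@H:2]2[O:8][C@:9]3(Br)[CH:4]=[CH:1][C@H:6]2O3)c1`, in which C9 carries the varied group, the ring oxygen and O8. For the overall step, the reaction energy in electronic energy between the separate, relaxed molecules of the two sides at ωB97M-V/def2-TZVP//B3LYP-D3(BJ)/def2-SVP in the gas phase for the bromo member, 1.9 kcal/mol, is higher than that for the methoxy member, -4.2 kcal/mol.

The remaining contrast lies on the two atoms of C9-O8. The atom that bears the group comes next: the charge on C9 at the transition state of the methoxy member, 0.49 e, is more positive than that at the transition state of the bromo member, 0.23 e. Its new bonding partner O8 shows the counterpart: the charge on O8 at the transition state of the methoxy member, -0.55 e, is more negative than that at the transition state of the bromo member, -0.48 e. Does the barrier go along with the charge on O8 here?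

In this pair the lower barrier in electronic energy above the separated molecules at ωB97M-V/def2-TZVP//B3LYP-D3(BJ)/def2-SVP in the gas phase goes with the more negative charge on O8 at the transition state.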